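You are in the forecaster's seat, and the drawn step is in front of you: `C[C@:6]1(C(F)F)[CH2:9][O:1][C:8]1=O>>C[C:6](C(F)F)=[CH2:9].O=[C:8]=[O:1]`. What comes to mind at once? The forecaster pictured one single event, with two opposite bonds of the ring going together. As drawn, from left to right, this step is a loss of carbon dioxide from a beta-lactone ([2+2] cycloreversion to an alkene).

Read the structures with me. The left-hand molecule holds a four-membered ring. Walk round it and you meet C6, C9, O1 and C8. C6 carries a methyl group and a difluoromethyl group, and C8 carries the carbonyl oxygen. On the right you see the alkene and carbon dioxide. As drawn, C6-C8 and C9-O1 break, C6-C9 rises to a double bond, and O1-C8 rises to a double bond.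

What should all of that cost? The forecaster reasoned that reorganising the electrons over four centres would be costly. Now the substituents. The forecaster mistook C6 for the site of the developing electron deficiency, which in this kind of reaction is C9, the carbon that loses the oxygen, and so expected the methyl group on C6 to support that deficiency and lower the climb. The difluoromethyl group should pull electron density away from C6 and, on the same premise, partly cancel that effect. The forecaster concluded that the barrier would stay close to that of the unsubstituted ring.

Which bond should give way further? The forecaster judged C9-O1 to be the weaker and more polar bond, so it expected C9-O1 to stretch further and C6-C8 to stretch less. And what would the saddle point look like? The forecaster reasoned that both bonds would be substantially broken and that the products would still be unformed, so it expected a central transition state.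

Now leave the forecast and turn to the calculation. Unless something else is named, an energy here is an electronic energy at ωB97M-V/def2-TZVP on geometries from B3LYP-D3(BJ)/def2-SVP in the gas phase, and a barrier is counted from the minimum at the reactant end of the path. How high is the climb? You can set five levels side by side here. With the saddle point and the minima on both sides kept as optimised at B3LYP-D3(BJ)/def2-SVP, the barrier in electronic energy above the minimum at the reactant end of the path in the gas phase comes to 39.8 kcal/mol at B3LYP-D3(BJ)/def2-SVP, 44.6 kcal/mol at M06-2X/6-311+G(d,p), 47.1 kcal/mol at M06-2X/6-31G(d), 46.4 kcal/mol at ωB97X-D/def2-SVP and 43.7 kcal/mol at ωB97M-V/def2-TZVP. The blind forecast of 43.0 kcal/mol for the barrier in electronic energy above the minimum at the reactant end of the path at ωB97M-V/def2-TZVP//B3LYP-D3(BJ)/def2-SVP in the gas phase lies 0.7 kcal/mol under the calculated value and counts as a hit. And the energy balance of the whole step? Across it the calculation finds a -13.7 kcal/mol reaction energy in electronic energy between the minima at the two ends of the path at ωB97M-V/def2-TZVP//B3LYP-D3(BJ)/def2-SVP in the gas phase.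

Next comes the geometry, one bond at a time, and we begin with the bond between the two ring carbons. In the optimised structures you find C6-C8 at 1.54 Å at the reactant end of the path and C6-C8 at 1.84 Å at the transition state. As for that distance, the forecast of 1.95 Å for C6-C8 is 0.11 Å longer than the calculated value and counts as a hit. Now take the other breaking bond, the one between carbon and oxygen. Here you read C9-O1 at 1.46 Å at the reactant end of the path and C9-O1 at 2.07 Å at the transition state. The forecast of 2.15 Å for C9-O1 is 0.08 Å longer than the calculated value and counts as a hit.

Turn from distances to the electrons. Charges are IAO charges and bond orders are Wiberg bond orders in the IAO basis, at B3LYP-D3(BJ)/def2-SVP. For the two breaking bonds you get a bond order of 0.48 for C6-C8 at the transition state and a bond order of 0.27 for C9-O1. The remaining pair carries a bond order of 1.27 for C6-C9 and a bond order of 1.48 for O1-C8. How far has each breaking bond come? C6-C8 stands at 47% of its change in bond order, and C9-O1 stands at 71% of its change in bond order. Put the two side by side and you can say that at the transition state, C9-O1 is further along than C6-C8. What about the pair as a whole? The two breaking bonds have made 59% of their change in bond order on average at the transition state. Is there any intermediate stop along the way? Along the path the bonds change in one stage. So where does the saddle point stand? The blind forecast that the transition state would be central holds: the saddle point is central.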